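How far along its path does the saddle point of this step lie, and does that go with the rest of its class?

Begin at the reactant end of the path, before any bond has started to change. Two molecules stand there, and with their reacting atoms labelled the step is written `[CH2:8]=[CH:7][CH:5]=[O:6].CCO[CH:3]=[CH2:1]>>CCO[C@H:3]1[CH2:8][CH:7]=[CH:5][O:6][CH2:1]1`.

The step drawn here, read from left to right, is a hetero-Diels-Alder reaction of a heterodiene with an alkene.

The heterodiene is acrolein, a chain of four atoms: C8, C7, C5 and O6. C8 is a methylene end, doubly bonded to C7. C7 carries one hydrogen and is singly bonded to C5. C5 is the aldehyde carbon, with one hydrogen and a double bond to O6, the carbonyl oxygen. Hydrogen is the only substituent on this chain.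

The alkene is ethyl vinyl ether, and its double bond joins C1 and C3. C1 is a methylene end. C3 carries one hydrogen and an ethoxy group, attached through the ether oxygen. That ethoxy group is the one substituent other than hydrogen on any of the six reacting atoms.

Now read the labels across the arrow. Two bonds form. C8-C3 forms between the methylene end of the heterodiene and the ethoxy-bearing carbon of the alkene. O6-C1 forms between the carbonyl oxygen and the methylene end of the alkene. No drawn bond breaks outright, and four bonds change order. C8-C7 drops to a single bond. C7-C5 rises to a double bond. C5-O6 drops to a single bond. C3-C1 drops to a single bond.

Tracing the new connections gives the product, a six-membered ring with one oxygen in it, running C3, C8, C7, C5, O6, C1 and back to C3. The ethoxy group stands on C3, now a stereocentre, whose ring neighbours are C8 and C1. C1, a methylene, stands between C3 and O6, so the ethoxy-bearing carbon has no bond to the ring oxygen. C7-C5 is the one double bond of the ring.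

Between the two ends of the path stands the saddle point, which is endo, and there the reacting atoms form a ring of six atoms.

At B3LYP-D3(BJ)/def2-SVP in the gas phase: electronic energies, counted from the complex of the two partners; a bond's progress is the share made of its change in Wiberg bond order between the path's two ends. 29.5 kcal/mol up to the saddle point, -21.4 kcal/mol from end to end of the path. The saddle point has C8-C3 at 1.99 Å (bond order 0.49) and O6-C1 at 2.10 Å (bond order 0.35). The 165 steps of its class, computed alike, have a median of 35% for how far the two forming bonds have come at the saddle point, and eight of ten lie between 28% and 42%; here it is 43% on the mean: this step lies at the upper edge of that span, within a point of its end. Halved at the median of their reaction energies, -29.0 kcal/mol, these steps show a median of 30% at the saddle points of the more downhill half and of 39% in the other half: in this class the bonds have come less far at the saddle points of the more downhill steps; this step is of the less downhill half. Beside two other classes computed alike, from the most downhill on, each with its median reaction energy and the median of how far the bonds have come at its saddle points: 145 steps of the kind a 1,3-dipolar cycloaddition of an azide to an alkyne: -66.6 kcal/mol, 22%; this step's own class, 165 steps: -29.0 kcal/mol, 35%; 333 steps of the kind a cheletropic loss of carbon monoxide from a cyclic ketone to a diene: +28.4 kcal/mol, 58%. In 63 of every 100 steps of this step's class the bond that stands in C8-C3's place is further along at the saddle point than the one in O6-C1's, in 0 the other way round; in 37 the two are level or no call can be made; for this step no call can be made. In this step's class the bonds have come within 7 points of the class's median in eight of ten or more of the steps: so much to allow for on a next step of the class; less far the more downhill that next step is.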